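The groups on and next to the reacting atoms can be read off the reaction as drawn: `C/[N+:8]([CH2-:5])=[CH:3]\C#N.C/[CH:6]=[CH:2]/C=O>>C[N:8]1[CH2:5][C@H:2](C=O)[C@@H:6](C)[C@H:3]1C#N`. As drawn, from left to right, this step is a 1,3-dipolar cycloaddition of an azomethine ylide to an alkene.

The ylide `[CH2-:5]/[N+:8](C)=[CH:3]/C#N` is an open chain of three reacting atoms: C5, N8 and C3. C5 is a methylene end with two hydrogens and the formal negative charge. N8 carries the formal positive charge and a methyl group; it is joined to C5 by a single bond and to C3 by a double bond. C3 bears one hydrogen and the cyano group, which stands across that double bond on the same side as the methyl group on N8 and opposite C5. The alkene `C/[CH:6]=[CH:2]/C=O` has its double bond between C2 and C6. C2 bears one hydrogen and the formyl group, C6 one hydrogen and a methyl group, and these two groups stand trans across the double bond.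

The pairing of the ends is read from the labels: C3, the cyano-bearing end of the ylide, meets C6, the methyl-bearing carbon of the alkene, and the methylene end C5 meets C2, the formyl-bearing carbon. Two bonds form in this step, C3-C6 and C5-C2, and C6-C2 and C3-N8 each drop to a single bond. The transition state is classed as exo, with the formyl group s-cis to the reacting C6-C2 double bond. New in the product `C[C@H:6]1[C@@H:3](C#N)[N:8](C)[CH2:5][C@@H:2]1C=O` is a five-membered ring of one neutral nitrogen and four carbons, with stereocentres at C2, C3 and C6; C3 keeps the cyano group, C6 the methyl group and C2 the formyl group.

Geometries from B3LYP-D3(BJ)/def2-SVP; on them electronic energies in the gas phase, barriers from the complex of the two partners. From the separated molecules this step's barrier at B3LYP/def2-SVP reads 3.9 kcal/mol; they first bind to a complex 1.4 kcal/mol below them, and from that complex the barriers here are counted. Keep basis-set superposition in mind: with a double-zeta basis, partners that sit close use each other's basis functions, so the complex and the saddle point both come out a few kcal/mol too low relative to the separated molecules. This step's barrier is 5.3 kcal/mol at B3LYP/def2-SVP and 3.6 kcal/mol at B3LYP-D3(BJ)/def2-SVP: it moves by -1.7 kcal/mol. The 308 steps of its class computed alike show -2.1 kcal/mol in the median for that change, eight of ten between -3.2 kcal/mol and -1.3 kcal/mol: this step lies inside that span. Add the class's median to a barrier at B3LYP/def2-SVP: in eight of ten or more of these steps the sum lay within 1.1 kcal/mol of the barrier at B3LYP-D3(BJ)/def2-SVP; on a next step of the class allow for as much. This step's own sum, 3.2 kcal/mol, misses its barrier at B3LYP-D3(BJ)/def2-SVP by 0.4 kcal/mol: within the allowance; without the median added the miss is 1.7 kcal/mol; this step is itself among the 308 steps counted.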